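Which bonds change when the two molecules of `C[c:1]1[cH:6][cH:7]c(=O)o[cH:9]1.O=[N+]([O-])c1ccc([C:3]#[CH:2])cc1>>C[C:1]1=[CH:6][C@H:7]2C(=O)O[C@@H:9]1[CH:2]=[C:3]2c1ccc([N+](=O)[O-])cc1` combine, and what barrier does this step have? The step drawn here, read from left to right, is a Diels-Alder reaction of a 2-pyrone with an alkyne.

Two bonds have to be made, C7-C3 and C9-C2, and no drawn bond breaks. Four further bonds change their order: C6-C1, C7-C6, C1-C9 and C3-C2.

The pyrone is a six-membered ring of five carbons and one oxygen, running through C1, C6, C7, the unlabelled carbonyl carbon, the ring oxygen and C9. Written with localised bonds, it has double bonds at C7-C6 and C1-C9, joined through the single bond C6-C1. The carbonyl carbon and the ring oxygen make up its lactone unit. The reacting ends of this molecule are C7 and C9. C7 bears a hydrogen and is bonded to the carbonyl carbon; C9 bears a hydrogen and is bonded to the ring oxygen. C1 carries the methyl group and C6 a hydrogen.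

The alkyne is terminal: C2 bears a hydrogen, and C3 bears a benzene ring with a nitro group para to the alkyne.

As drawn, C7 joins C3, the aryl-bearing carbon, and C9 joins C2, the carbon with the hydrogen. C7-C6 and C1-C9 each drop to a single bond, C6-C1 rises to a double bond, and C3-C2 drops from a triple to a double bond.

New in the product is a six-membered all-carbon ring through C7, C6, C1, C9, C2 and C3, bridged across C7 and C9 by the lactone unit. C7 and C9 are now saturated stereocentres, each with its hydrogen.

Barriers from the separated molecules, in electronic energy, in the gas phase, on geometries optimised at B3LYP-D3(BJ)/def2-SVP. This step's barrier is 15.7 kcal/mol at B3LYP-D3(BJ)/def2-SVP and 22.3 kcal/mol at ωB97M-V/def2-TZVP: it moves by +6.6 kcal/mol. The class's own record, 30 steps computed alike: a median move of +4.7 kcal/mol, eight of ten from +4.1 kcal/mol to +7.1 kcal/mol: this step lies inside that span. For a next step of this class computed alike: add the class's median to the barrier at B3LYP-D3(BJ)/def2-SVP and allow for 2.4 kcal/mol: in eight of ten or more of these steps the sum lay that near the barrier at ωB97M-V/def2-TZVP. For this step too the sum came within the allowance: 20.4 kcal/mol, 1.9 kcal/mol from its barrier at ωB97M-V/def2-TZVP; with nothing added the two barriers lie 6.6 kcal/mol apart; this step is one of the 30 steps counted.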